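In `C[C:12]1=[CH:10][CH:5]=[C:8](c2ccncc2)[CH2:1][CH2:3]1.Cl[C:2]#[CH:6]>>C[c:12]1[cH:10][cH:5][c:8](-c2ccncc2)[cH:1][cH:3]1.Cl[CH:2]=[CH2:6]`, the bonds to make are H1-C6 and H3-C2, and the bonds to break are H1-C1 and C3-H3. The step drawn here, read from left to right, is a transfer of two hydrogens from a cyclohexadiene to an alkyne, drawn as one step.

Look at the left-hand molecule: a six-membered carbon ring with a methyl group on C12 and a pyridine ring on C8. C1 and C3 are neighbouring ring carbons, and each gives up one hydrogen. The other partner is a two-carbon alkyne with chlorine on C2 and a hydrogen on C6. H1 ends up on C6, and H3 ends up on C2, the carbon that carries the chlorine. C1-C3 gains double-bond character as the six-membered ring turns into a benzene ring. C6-C2 is drawn triple on the left and double on the right, in vinyl chloride.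

How high is the barrier to this step? And which number does a chemist quote, when one saddle point can be read in several kinds of energy, at several levels of theory and in several media?

To put a figure on it, energies are given in electronic energy at ωB97M-V/def2-TZVP//B3LYP-D3(BJ)/def2-SVP in the gas phase and a barrier is counted from the complex of the two partners, unless something else is named. On that footing, the step faces a barrier of 35.9 kcal/mol at ωB97M-V/def2-TZVP//B3LYP-D3(BJ)/def2-SVP in the gas phase, in electronic energy, above the complex of the two partners.

Now the kinds of energy, one at a time, starting from that bare electronic figure. Zero-point energy is the vibrational energy that a molecule keeps even at absolute zero. With it included, the step faces a barrier of 32.7 kcal/mol at ωB97M-V/def2-TZVP//B3LYP-D3(BJ)/def2-SVP in the gas phase, in electronic energy with zero-point energy, above the complex of the two partners. Enthalpy comes next, and the step shows a barrier of 31.6 kcal/mol at ωB97M-V/def2-TZVP//B3LYP-D3(BJ)/def2-SVP in the gas phase, in enthalpy, above the complex of the two partners. Harmonic free energy brings a barrier of 35.7 kcal/mol at ωB97M-V/def2-TZVP//B3LYP-D3(BJ)/def2-SVP in the gas phase, in free energy (harmonic, 1 atm), above the complex of the two partners. Switching the standard state gives a barrier of 35.7 kcal/mol at ωB97M-V/def2-TZVP//B3LYP-D3(BJ)/def2-SVP in the gas phase, in free energy (harmonic, 1 M), above the complex of the two partners. The low modes are the next thing to handle, and their treatment brings a barrier of 34.2 kcal/mol at ωB97M-V/def2-TZVP//B3LYP-D3(BJ)/def2-SVP in the gas phase, in free energy (low modes after Grimme, 1 atm), above the complex of the two partners. The matching switch of standard state gives a barrier of 34.2 kcal/mol at ωB97M-V/def2-TZVP//B3LYP-D3(BJ)/def2-SVP in the gas phase, in free energy (low modes after Grimme, 1 M), above the complex of the two partners.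

Now leave the structures alone and swap the functional. Keeping the structures of the saddle point and of the minima on both sides as B3LYP-D3(BJ)/def2-SVP gave them, the barrier in electronic energy above the complex of the two partners in the gas phase is 26.4 kcal/mol at B3LYP-D3(BJ)/def2-SVP, 35.8 kcal/mol at M06-2X/def2-TZVP, 25.8 kcal/mol at PBE0-D3(BJ)/def2-TZVP and 35.9 kcal/mol at ωB97M-V/def2-TZVP. Two of those values can be read against the level that supplied the geometries. From B3LYP-D3(BJ)/def2-SVP to M06-2X/def2-TZVP//B3LYP-D3(BJ)/def2-SVP the barrier, counted from the complex of the two partners, rises by 9.4 kcal/mol; both barriers are in electronic energy in the gas phase. From B3LYP-D3(BJ)/def2-SVP to PBE0-D3(BJ)/def2-TZVP//B3LYP-D3(BJ)/def2-SVP the barrier, counted from the complex of the two partners, moves by 0.6 kcal/mol: the two values count as about the same; both barriers are in electronic energy in the gas phase.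

Last comes the medium, with two continuum treatments for each of two solvents. Going from the gas phase to a conductor-like polarizable continuum model of acetonitrile at B3LYP-D3(BJ)/def2-SVP, in electronic energy, moves the barrier, counted from the complex of the two partners, by 0.2 kcal/mol: the two values count as about the same. Going from the gas phase to the SMD (solvation model based on density) continuum model of acetonitrile at B3LYP-D3(BJ)/def2-SVP, in electronic energy, moves the barrier, counted from the complex of the two partners, by 0.4 kcal/mol: the two values count as about the same. Going from the gas phase to a conductor-like polarizable continuum model of toluene at B3LYP-D3(BJ)/def2-SVP, in electronic energy, moves the barrier, counted from the complex of the two partners, by 0.1 kcal/mol: the two values count as about the same. Going from the gas phase to the SMD (solvation model based on density) continuum model of toluene at B3LYP-D3(BJ)/def2-SVP, in electronic energy, moves the barrier, counted from the complex of the two partners, by 0.4 kcal/mol: the two values count as about the same.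

Where does the step lead? The step has a reaction energy of -55.9 kcal/mol at ωB97M-V/def2-TZVP//B3LYP-D3(BJ)/def2-SVP in the gas phase, in electronic energy, between the minima at the two ends of the path. The path also has a reaction energy of -59.3 kcal/mol at B3LYP-D3(BJ)/def2-SVP in the gas phase, in electronic energy, between the minima at the two ends of the path.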